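Two carbon-carbon bonds have to be made in `CS(=O)(=O)/[CH:9]=[CH:6]/COC/[CH:8]=[CH:3]/[CH:5]=[CH2:1]`: C1-C9 forms and C8-C6 forms. No bond breaks outright.

What happens to the double bonds as drawn? C1-C5 drops to a single bond, C3-C8 drops to a single bond, and C9-C6 drops to a single bond. C5-C3 rises to a double bond. The chain that joins C6 to C8 through the ether oxygen is kept, so the product `CS(=O)(=O)[C@@H:9]1[CH2:1][CH:5]=[CH:3][C@@H:8]2COC[C@H:6]21` holds two fused rings: a new six-membered carbon ring and a five-membered ring with the oxygen in it. The methylsulfonyl group stays on C9.

What shape does the saddle point take? The calculation finds it trans. This saddle point and the minima on both sides were optimised at B3LYP-D3(BJ)/def2-SVP in the gas phase; every other level named below is a single point on those structures.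

Which convention do the energies keep? Throughout, energies are given in electronic energy at B3LYP-D3(BJ)/def2-SVP in the gas phase, unless something else is named, and a barrier is counted from the reactant at its lowest located minimum.

How high is the barrier at the level of the geometries, and what do the two other levels give for it? In the calculation, the barrier in electronic energy above the reactant at its lowest located minimum in the gas phase, always with the saddle point and the minima on both sides as optimised at B3LYP-D3(BJ)/def2-SVP, comes to 16.5 kcal/mol at B3LYP-D3(BJ)/def2-SVP, 19.9 kcal/mol at M06-2X/6-31G(d) and 23.3 kcal/mol at ωB97M-V/def2-TZVP.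

What does the ring closure release? The optimisation level yields a reaction energy of -36.7 kcal/mol in electronic energy between the separate, relaxed molecules of the two sides at B3LYP-D3(BJ)/def2-SVP in the gas phase. Next stands a reaction energy of -40.6 kcal/mol in electronic energy between the separate, relaxed molecules of the two sides at M06-2X/6-31G(d)//B3LYP-D3(BJ)/def2-SVP in the gas phase. The third level has a reaction energy of -37.4 kcal/mol in electronic energy between the separate, relaxed molecules of the two sides at ωB97M-V/def2-TZVP//B3LYP-D3(BJ)/def2-SVP in the gas phase.

How large is each shift of the barrier against the level of the geometries? Set against B3LYP-D3(BJ)/def2-SVP, M06-2X/6-31G(d)//B3LYP-D3(BJ)/def2-SVP raises the barrier, counted from the reactant at its lowest located minimum, by 3.4 kcal/mol, both in electronic energy in the gas phase. Set against B3LYP-D3(BJ)/def2-SVP, ωB97M-V/def2-TZVP//B3LYP-D3(BJ)/def2-SVP raises the barrier, counted from the reactant at its lowest located minimum, by 6.8 kcal/mol, both in electronic energy in the gas phase.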